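Six reacting atoms stand in a ring at the saddle point of this step, `O=C[c:7]1[cH:9][cH:5]o[cH:6]1.FC[CH:4]=[O:2]>>O=C[C:7]1=[CH:9][C@@H:5]2O[C@H:6]1[C@@H:4](CF)[O:2]2`: C6, C7, C9, C5, O2 and C4, and the transition state is exo. As drawn, from left to right, this step is a hetero-Diels-Alder reaction of a diene with a heterodienophile.

I read it as I read any scheme. The five-membered ring carries the aldehyde group on C7, and its oxygen is bonded to C5 and C6. The other partner has a carbonyl group made of C4 and O2, with a fluoromethyl group on C4. Two bonds form, C6-C4 and C5-O2. C4-O2 drops to a single bond, C7-C9 gains double-bond character, and C6-C7 and C9-C5 each drop to a single bond. In the product the old ring oxygen bridges C5 and C6, and the aldehyde group stays on C7.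

As a synthetic chemist I want to see the level named beside any barrier. The saddle point and the minima on both sides were optimised at B3LYP-D3(BJ)/def2-SVP; every other level here is a single point on those geometries. How high is the barrier of this step? How far does the number differ from level to level? What does the dispersion term do to it?

Unless something else is named, an energy here is an electronic energy at B3LYP-D3(BJ)/def2-SVP in the gas phase and a barrier is counted from the separated molecules.

I take the shifts ahead of the barriers. Start from the level of the geometry: at B3LYP-D3(BJ)/def2-SVP, in electronic energy, the D3(BJ) dispersion term lowers the barrier, counted from the separated molecules, by 6.3 kcal/mol. With the basis set kept, a change of functional comes next: with B3LYP-D3(BJ)/def2-SVP as the reference, ωB97X-D/def2-SVP//B3LYP-D3(BJ)/def2-SVP gives a barrier, counted from the separated molecules, that is 2.1 kcal/mol higher, in electronic energy in the gas phase. The remaining level has another functional and another basis set: from B3LYP-D3(BJ)/def2-SVP to M06-2X/6-31G(d)//B3LYP-D3(BJ)/def2-SVP the barrier, counted from the separated molecules, moves by 0.0 kcal/mol: the two values count as about the same; both barriers are in electronic energy in the gas phase.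

Now the barriers themselves, in the same order. The calculation puts this step at a 20.0 kcal/mol barrier above the separated molecules, in electronic energy at B3LYP-D3(BJ)/def2-SVP in the gas phase. For the same saddle point there is also a 26.3 kcal/mol barrier above the separated molecules, in electronic energy at B3LYP/def2-SVP//B3LYP-D3(BJ)/def2-SVP in the gas phase. The next single point yields a 22.1 kcal/mol barrier above the separated molecules, in electronic energy at ωB97X-D/def2-SVP//B3LYP-D3(BJ)/def2-SVP in the gas phase. Closing the series, we have a 20.0 kcal/mol barrier above the separated molecules, in electronic energy at M06-2X/6-31G(d)//B3LYP-D3(BJ)/def2-SVP in the gas phase.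

What is the balance between the two sides of the step, level by level? Here the step comes with a reaction energy that comes to 1.8 kcal/mol between the separate, relaxed molecules of the two sides, in electronic energy at B3LYP-D3(BJ)/def2-SVP in the gas phase. Beside it stands a reaction energy that comes to 7.7 kcal/mol between the separate, relaxed molecules of the two sides, in electronic energy at B3LYP/def2-SVP//B3LYP-D3(BJ)/def2-SVP in the gas phase. Then comes a reaction energy that comes to -1.8 kcal/mol between the separate, relaxed molecules of the two sides, in electronic energy at ωB97X-D/def2-SVP//B3LYP-D3(BJ)/def2-SVP in the gas phase. The series closes with a reaction energy that comes to -5.2 kcal/mol between the separate, relaxed molecules of the two sides, in electronic energy at M06-2X/6-31G(d)//B3LYP-D3(BJ)/def2-SVP in the gas phase.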